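`C[BH-:1](C)[N+:7](c1cccc(Cl)c1)=[CH2:8]>>C[B:1](C)[N:7](c1cccc(Cl)c1)[CH3:8]`

`COC[N+:7]([BH-:1](C)C)=[CH2:8]>>COC[N:7]([B:1](C)C)[CH3:8]`

Read from left to right, both reactions drawn here are of one class: each is a hydride shift from boron to carbon in the Lewis adduct of a borane and an imine.

The single change between the two structures is the group on N7: a 3-chlorophenyl ring in the 3-chlorophenyl member, a methoxymethyl chain in the methoxymethyl member. The rest of the two reactants is identical. N7 has a double bond to the methylene carbon C8 and a single bond to the boron atom B1, and it bears a formal positive charge. B1 carries two methyl groups and the hydrogen H1, and it bears a formal negative charge. In both reactions H1 shifts from boron to carbon: the B1-H1 bond breaks and the H1-C8 bond forms. In the same step C8-N7 drops to a single bond, and C8 ends as a methyl group on N7. The varied group stands directly on N7, the atom bonded to both B1 and C8. In the 3-chlorophenyl member, one ring carbon is bonded to N7, and the chlorine stands meta to it. In the methoxymethyl member, a methylene carbon links N7 to an ether oxygen that carries a methyl group. Each product is a neutral amine whose nitrogen bears a methyl group, a dimethylboryl group and the varied group, with boron now three-coordinate.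

The geometries come from B3LYP-D3(BJ)/def2-SVP for both levels; a barrier means, for both members, the height above the reactant at its lowest located minimum; a gap is called only where it is larger than 1.0 kcal/mol; every barrier below is an electronic energy in the gas phase.

At B3LYP-D3(BJ)/def2-SVP one finds a barrier of 24.6 kcal/mol for the 3-chlorophenyl member and of 28.7 kcal/mol for the methoxymethyl member: the 3-chlorophenyl member has the lower one, by 4.1 kcal/mol.

At B3LYP-D3(BJ)/def2-TZVP the calculation gives 24.9 kcal/mol for the 3-chlorophenyl member and 28.5 kcal/mol for the methoxymethyl member; between the two lies a gap of 3.6 kcal/mol, the 3-chlorophenyl member being the lower.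

The barriers move by +0.3 kcal/mol for the 3-chlorophenyl member and by -0.2 kcal/mol for the methoxymethyl member between B3LYP-D3(BJ)/def2-SVP and B3LYP-D3(BJ)/def2-TZVP: the gap (the methoxymethyl member's barrier less the 3-chlorophenyl member's) goes from +4.1 kcal/mol to +3.6 kcal/mol and so moves by 0.5 kcal/mol.

Taking the counted pairs of the class together, 115 pairs of 80 reactions, the sizes of the moves have these medians: 0.3 kcal/mol for a barrier, 0.3 kcal/mol for a gap; for eight of ten gaps the move is 0.6 kcal/mol or less; the order that is called at B3LYP-D3(BJ)/def2-SVP, in 75 pairs, stands at B3LYP-D3(BJ)/def2-TZVP in 72, is turned round in none and is too close to call in 3; this pair is one of those counted.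

With a further pair of the class in view, what the gap is at B3LYP-D3(BJ)/def2-SVP serves as the estimate at B3LYP-D3(BJ)/def2-TZVP, and 0.6 kcal/mol is what eight of ten keep within; the barriers themselves move no further in this class: 0.3 kcal/mol in the median against 0.3 kcal/mol; none of these numbers says how accurate either level is.

The gap of this pair moves by 0.5 kcal/mol, which lies within the 0.6 kcal/mol of eight in ten; the 3-chlorophenyl member has the lower barrier at B3LYP-D3(BJ)/def2-SVP and at B3LYP-D3(BJ)/def2-TZVP alike: the order holds.

How often such an estimate holds was counted on some computed cases of the class; for further cases it may hold less often.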